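Student: Which bonds change when methanol meets this imine?

Tutor: The bonds to make and break all stand in the drawing: `[CH3:3][OH:7].C/[N:1]=[CH:9]/CCC#N>>[CH2:3]=[O:7].C[NH:1][CH2:9]CCC#N`. The step drawn here, read from left to right, is an uncatalysed transfer of two hydrogens from an alcohol to an imine. Two bonds have to be made, H3-C9 and H7-N1, and two broken, H3-C3 and O7-H7. The alcohol `[CH3:3][OH:7]`, methanol, has O7 bearing H7 and C3 bearing H3 and two further hydrogens. The imine `C/[N:1]=[CH:9]/CCC#N` has a methyl group on N1, and C9 bears one hydrogen and a chain of two methylene groups ending in a cyano group. C3-O7 rises to a double bond in the product `[CH2:3]=[O:7]`, formaldehyde, where C3 bears its two remaining hydrogens. C9-N1 drops to a single bond in the other product, `C[NH:1][CH2:9]CCC#N`, where N1 bears the former H7 and C9 bears the former H3. A solvent model enters by single points alone, on the geometries optimised in the gas phase; every barrier here is an electronic energy at B3LYP-D3(BJ)/def2-SVP; a barrier is counted from the separated molecules. This step's barrier stands at 20.8 kcal/mol in the gas phase and at 21.6 kcal/mol in a conductor-like polarizable continuum model of toluene: a change of +0.8 kcal/mol. With 167 steps of this class counted, the median of the shifts is +0.8 kcal/mol, and +0.4 kcal/mol to +1.1 kcal/mol is the span of eight in ten; this step is one of the counted; it lies within that span. If a further step of this class is in question, add 0.8 kcal/mol to its barrier in the gas phase to estimate the one in the conductor-like model of toluene; the margin on that is 0.4 kcal/mol, the span's greatest distance from the median; what the margin covers is the shift's spread among the counted steps, not a model's error. Put to this step, the rule gives 20.8 kcal/mol plus 0.8 kcal/mol, or 21.6 kcal/mol: to the tenth the barrier computed in the conductor-like model of toluene; with nothing added the gap would be 0.8 kcal/mol. On the same geometries the more reliable ωB97M-V/def2-TZVP gives this step a gas-phase barrier of 30.8 kcal/mol.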